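Which bonds have to be made and broken in `C[C:6](=O)[NH:7]/[C:9](N)=[C:5](\C)O>>C[C:6](=O)[C:9]1(N)[C:5](C)(O)[NH:7]1`, and what is the barrier of this step in two kinds of calculation?

A carbon-carbon bond forms, a carbon-nitrogen bond forms, a carbon-nitrogen bond breaks and a carbon-carbon double bond becomes a single bond: this step and the other members of its class, steps that start from one molecule, taken from two public data sets and computed anew, share this pattern of bonds. In the steps of one class the same bonds change and the same ones share an atom; the members have at most 10 non-hydrogen atoms.

Here, C9-C6 and N7-C5 have to be made, N7-C6 has to be broken, and C9-C5 drops to a single bond. Now let us look at the atoms that carry these changes. The reactant is a single open-chain molecule with nine non-hydrogen atoms, and it holds an amide. C6 is the carbonyl carbon of an acetyl group, and it is bonded to N7, which bears one hydrogen. N7 also stands on C9, so this nitrogen links the carbonyl carbon to a carbon-carbon double bond. That double bond runs from C9 to C5. C9 carries an amino group as well, and C5 carries a methyl group and a hydroxyl group. At the saddle point the reacting atoms form a ring of four atoms. What is new in the product is a three-membered ring of N7, C9 and C5. On that ring, C9 bears the acetyl group and the amino group, C5 bears the methyl and hydroxyl groups, and N7 bears its hydrogen.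

Geometries from B3LYP-D3(BJ)/def2-SVP; on them electronic energies in the gas phase, barriers from the minimum at the reactant end of the path. 84.2 kcal/mol at B3LYP-D3(BJ)/def2-SVP, 83.4 kcal/mol at ωB97M-V/def2-TZVP: this step's barrier moves by -0.8 kcal/mol between the two. The 182 steps of its class computed alike show -1.7 kcal/mol in the median for that change, eight of ten between -3.8 kcal/mol and +2.4 kcal/mol: this step lies inside that span. The class moves by -1.7 kcal/mol in the median, by less than its allowance; on a single step the median may help or not; for a next step of this class computed alike, add the class's median to its barrier at B3LYP-D3(BJ)/def2-SVP and allow 4.1 kcal/mol either way for the barrier at ωB97M-V/def2-TZVP: in the class itself that held for eight of ten or more of the steps. For this step the sum of 84.2 kcal/mol and the median is 82.5 kcal/mol; the barrier at ωB97M-V/def2-TZVP is 83.4 kcal/mol, 0.9 kcal/mol away, within the allowance; without the median the distance is 0.8 kcal/mol; for this one step adding the median widens the miss. This step is itself among the 182 steps counted.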